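`C/[N:2]=[N+:6](\C)[N-:7]C(=O)C(F)(F)F.C[Se][CH:5]=[CH2:3]>>C[Se][C@@H:5]1[N:2](C)[N:6](C)[N:7](C(=O)C(F)(F)F)[CH2:3]1`

`C/[N:2]=[N+:6](\C)[N-:7]C(=O)C(F)(F)F.C1CC1[CH:5]=[CH2:3]>>C[N:2]1[N:6](C)[N:7](C(=O)C(F)(F)F)[CH2:3][C@@H:5]1C1CC1`

Taken from left to right as drawn, each of the two reactions is a 1,3-dipolar cycloaddition of an azimine to an alkene.

One group separates the two structures: on C5, the methylseleno member carries a methylseleno group where the cyclopropyl member carries a cyclopropyl group. The left-hand side of each reaction holds two molecules. One is the azimine, common to both members, a chain of three nitrogen atoms, N2, N6 and N7: N2 and N6 each bear a methyl group, N7 bears a trifluoroacetyl group, N6 has a formal positive charge and N7 a formal negative charge. The other is the alkene, with a double bond between C5 and its methylene end, C3. The right-hand side of each reaction holds one molecule, with a saturated ring of five atoms, N2, N6, N7, C3 and C5, and no formal charges. The new bonds are N2-C5 and N7-C3. The N2-N6 double bond drops to a single bond, and the C5-C3 double bond drops to a single bond. On the left-hand side the changed group is attached to C5, an alkene carbon and one of the atoms whose bonds change. The atom bonded to C5 is selenium in the methylseleno member and one carbon of the three-membered ring in the cyclopropyl member; the methyl carbon on selenium and the other two ring carbons stand further off. On the right-hand side the group stands on that same C5, now a ring atom bonded to N2 and C3.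

Reactants and products keep their gas-phase structures, and the solvent model is applied to these in a single-point calculation; lower means further towards the negative; at 1.0 kcal/mol or less apart, two reaction energies are too close to call; the level B3LYP-D3(BJ)/def2-SVP and electronic energy are common to the four reaction energies; one definition serves both members: right-hand side less left-hand side, taken between the separate, relaxed molecules of the two sides. The reaction energies in the gas phase are -45.2 kcal/mol (the methylseleno member) and -42.8 kcal/mol (the cyclopropyl member), so that the methylseleno member lies 2.4 kcal/mol lower. In a conductor-like polarizable continuum model of toluene the methylseleno member shows a reaction energy of -40.8 kcal/mol, the cyclopropyl member one of -39.2 kcal/mol: a difference of 1.6 kcal/mol, and the methylseleno member lies lower. Subtracting the methylseleno member's reaction energy from the cyclopropyl member's gives the energy of a formal exchange: the cyclopropyl member's reaction forwards, the methylseleno member's backwards. The step from the gas phase to the conductor-like model of toluene changes the reaction energy of the methylseleno member by +4.4 kcal/mol and that of the cyclopropyl member by +3.6 kcal/mol; with its sign, the difference is +2.4 kcal/mol before and +1.6 kcal/mol after the change, 0.8 kcal/mol apart. The count for this class covers 300 pairs built from 222 reactions: 0.5 kcal/mol is the median size of a difference's change, 3.3 kcal/mol that of a reaction energy's shift; in eight pairs out of ten the change is 0.9 kcal/mol or less; of 235 pairs with a lower member in the gas phase, that member is still the lower in the conductor-like model of toluene in 218, the other one in none, and the call is too close in 17; the pairs counted for the class include this pair. Looking ahead to the next pair of this class, take the difference as it stands in the gas phase and use that value in the conductor-like model of toluene: eight pairs out of ten stay within 0.9 kcal/mol; of the 235 ranked pairs the ranking survives in 218; single reaction energies are shifted at least twice as much, 3.3 kcal/mol against 0.5 kcal/mol in the median; what is measured is the change of medium, not the error of the continuum model. This pair: a change of 0.8 kcal/mol in the difference, within the 0.9 kcal/mol that covers eight pairs in ten; and the methylseleno member keeps the lower reaction energy from the gas phase to the conductor-like model of toluene.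

How often such an estimate holds was counted on some computed cases of the class; for further cases it may hold less often.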